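How far does the barrier of the step `CO[Si:4]C.C[SiH:9](C)C>>CO[Si@@H:4](C)[Si:9](C)(C)C` differ from level to level?

Si4-Si9 and Si4-H9 are the two bonds to be made, and Si9-H9 is the one bond to be broken. On the left, Si4 carries a methoxy group and a methyl group and nothing else, while Si9 carries three methyl groups and H9. On the right, Si4 carries four groups: the methoxy group, the methyl group, the former H9 and Si9, and Si9 has kept its three methyl groups. H9 thus moves from Si9 to Si4, and the two silicon atoms end up joined. As drawn, from left to right, this step is an insertion of a silylene into the Si-H bond of a hydrosilane. The silylene in this step bears a group bonded through oxygen on its silicon.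

The saddle point and the minima on both sides were optimised at B3LYP-D3(BJ)/def2-SVP, the geometry's own level. Every other level in this answer is a single point on those same geometries. Two questions are then open. What does going from the geometry's own level to each other level do to the barrier? And what barrier and what reaction energy does each level give? Barriers are counted from the separated molecules; unless something else is named they are given in electronic energy, in the gas phase, at B3LYP-D3(BJ)/def2-SVP.

The shifts come first. The opening comparison keeps the functional name of the geometry's level and takes another basis set. In electronic energy in the gas phase, the change from B3LYP-D3(BJ)/def2-SVP to B3LYP-D3(BJ)/def2-TZVP//B3LYP-D3(BJ)/def2-SVP moves the barrier, counted from the separated molecules, by 0.1 kcal/mol, which counts as about the same. A second functional name comes next, on the original basis set. In electronic energy in the gas phase, the change from B3LYP-D3(BJ)/def2-SVP to PBE0-D3(BJ)/def2-SVP//B3LYP-D3(BJ)/def2-SVP lowers the barrier, counted from the separated molecules, by 5.6 kcal/mol. A third name on that basis set comes after it. In electronic energy in the gas phase, the change from B3LYP-D3(BJ)/def2-SVP to ωB97X-D/def2-SVP//B3LYP-D3(BJ)/def2-SVP moves the barrier, counted from the separated molecules, by 0.3 kcal/mol, which counts as about the same. The remaining shift brings a fourth name and another basis set. In electronic energy in the gas phase, the change from B3LYP-D3(BJ)/def2-SVP to M06-2X/6-311+G(d,p)//B3LYP-D3(BJ)/def2-SVP raises the barrier, counted from the separated molecules, by 1.3 kcal/mol.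

Now the barriers themselves, in the same order, opening with the geometry's own level. The step has an 8.0 kcal/mol barrier in electronic energy above the separated molecules at B3LYP-D3(BJ)/def2-SVP in the gas phase. The calculation then assigns it a 7.9 kcal/mol barrier in electronic energy above the separated molecules at B3LYP-D3(BJ)/def2-TZVP//B3LYP-D3(BJ)/def2-SVP in the gas phase. Next stands a 2.4 kcal/mol barrier in electronic energy above the separated molecules at PBE0-D3(BJ)/def2-SVP//B3LYP-D3(BJ)/def2-SVP in the gas phase. The same saddle point then carries a 7.7 kcal/mol barrier in electronic energy above the separated molecules at ωB97X-D/def2-SVP//B3LYP-D3(BJ)/def2-SVP in the gas phase. One further level enters here, with that same functional name and another basis set, and the computed step has a 9.0 kcal/mol barrier in electronic energy above the separated molecules at ωB97X-D/6-311+G(d,p)//B3LYP-D3(BJ)/def2-SVP in the gas phase. The series closes with a 9.3 kcal/mol barrier in electronic energy above the separated molecules at M06-2X/6-311+G(d,p)//B3LYP-D3(BJ)/def2-SVP in the gas phase.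

What remains is the reaction energy, taken through the levels in the same order. The geometry's own level opens with a reaction energy in electronic energy between the separate, relaxed molecules of the two sides at B3LYP-D3(BJ)/def2-SVP in the gas phase that comes to -39.7 kcal/mol. The calculation then assigns the step a reaction energy in electronic energy between the separate, relaxed molecules of the two sides at B3LYP-D3(BJ)/def2-TZVP//B3LYP-D3(BJ)/def2-SVP in the gas phase that comes to -38.9 kcal/mol. Next stands a reaction energy in electronic energy between the separate, relaxed molecules of the two sides at PBE0-D3(BJ)/def2-SVP//B3LYP-D3(BJ)/def2-SVP in the gas phase that comes to -44.1 kcal/mol. The step then has a reaction energy in electronic energy between the separate, relaxed molecules of the two sides at ωB97X-D/def2-SVP//B3LYP-D3(BJ)/def2-SVP in the gas phase that comes to -41.7 kcal/mol. The computed series goes on with a reaction energy in electronic energy between the separate, relaxed molecules of the two sides at ωB97X-D/6-311+G(d,p)//B3LYP-D3(BJ)/def2-SVP in the gas phase that comes to -40.2 kcal/mol. It closes with a reaction energy in electronic energy between the separate, relaxed molecules of the two sides at M06-2X/6-311+G(d,p)//B3LYP-D3(BJ)/def2-SVP in the gas phase that comes to -37.8 kcal/mol.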